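Which bonds have to be made, and which broken, between the labelled atoms of `N#CC[N:4]=[N+:2]=[N-:8].CS[C:1]#[C:9]C>>CS[c:1]1[n:4](CC#N)[n:2][n:8][c:9]1C`? The step drawn here, read from left to right, is a 1,3-dipolar cycloaddition of an azide to an alkyne. Two bonds form, N4-C1 and N8-C9, and each joins a nitrogen of the azide to a carbon of the alkyne. As drawn, no bond is broken outright: N2-N8 and C1-C9 are present on both sides of the arrow, and every atom of the two molecules ends up in the one product.

What does the azide bring to these bonds? In `N#CC[N:4]=[N+:2]=[N-:8]` three nitrogens stand in a row, with N4 double-bonded to N2 and N2 double-bonded to N8. N2, the middle nitrogen, carries a formal positive charge, and N8, the end nitrogen, a formal negative charge. N4 carries a cyanomethyl group, a methylene group joined to a cyano group, and that cyano group is untouched by the step.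

What does the alkyne bring? In `C[C:9]#[C:1]SC` the triple bond C1-C9 has a different group at each end. C1 carries a methylthio group, attached through sulfur, and C9 carries a methyl group.

Which end of the azide meets which end of the alkyne? The step as drawn joins N4, the nitrogen with the cyanomethyl group, to C1, the carbon with sulfur on it. N8 goes to C9, the carbon with the methyl group.

What is new in the product? `CS[c:1]1[c:9](C)[n:8][n:2][n:4]1CC#N` has a five-membered ring of three adjacent nitrogens and two adjacent carbons, closed by N4-C1 and N8-C9, and its drawing shows no formal charges. N4 now bears C1 beside its cyanomethyl group, and C1 and C9 each hold their group on the ring.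

Gas phase, electronic energies, barriers from the separated molecules; the geometries come from B3LYP-D3(BJ)/def2-SVP. This step's barrier is 21.7 kcal/mol at M06-2X/def2-TZVP and 18.9 kcal/mol at ωB97M-V/def2-TZVP: it moves by -2.8 kcal/mol. Of its class 131 steps are computed alike: for them that move has a median of -2.7 kcal/mol, and eight of ten lie between -3.2 kcal/mol and -2.3 kcal/mol: this step lies inside that span. For a next step of this class computed alike: add the class's median to the barrier at M06-2X/def2-TZVP and allow for 0.5 kcal/mol: in eight of ten or more of these steps the sum lay that near the barrier at ωB97M-V/def2-TZVP. On this step itself 21.7 kcal/mol with the median added gives 19.0 kcal/mol, 0.1 kcal/mol from the 18.9 kcal/mol at ωB97M-V/def2-TZVP: within that allowance; with nothing added the two barriers lie 2.8 kcal/mol apart; this step is one of the 131 steps counted.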